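Notes to self on the ring closure of `CC(C)=N/C(N)=C\N` to `CC1(C)N=C(N)C1N`. The forecaster could see the two structures, the list of bonds that change, the method and the medium. It saw no energy, no geometry and no bond order from the calculation.

What the drawings say, labels as in `C[C:6](C)=[N:2]/[C:8](N)=[CH:1]\N>>C[C:6]1(C)[N:2]=[C:8](N)[CH:1]1N`. The open chain runs C6, N2, C8, C1. C6 carries two methyl groups, C8 carries an amino group, and C1 carries the other amino group. In the product C6-C1 forms, so a ring of four atoms closes. C6-N2 drops to a single bond. C8-N2 rises to a double bond. C8-C1 drops to a single bond.

Now the forecast. The forecaster reasoned that this is a four-electron closure in which both chain ends would have to twist while a small ring is built, so it expected the step to be costly. It thought that the methyl groups on the one end should help the closure. It reasoned that the amino group next to the new double bond would lend support to the transition state, and that the amino group on the other end should help spread the density being reorganised there. The forecaster concluded that these effects would trim the barrier, but that the basic cost of twist and small ring should remain. For the new bond it expected a separation inside van der Waals contact but still longer than a finished bond. The forecaster assumed that the closed ring would lie above the open chain in energy, so it expected a transition state on the product side.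

Then the calculation. The reacting atoms form a ring of four atoms at the saddle point, and along the path the bonds change in one stage. The calculation gives a C6-C1 distance of 2.25 Å at the transition state, against a C6-C1 distance of 1.58 Å at the product end of the path. The mode that crosses the saddle has a single imaginary frequency of 462i cm-1. For what comes next, the charges are IAO charges and the bond orders are of Wiberg's kind, in the IAO basis, at B3LYP-D3(BJ)/def2-SVP. The new bond shows a C6-C1 bond order of 0.44 at the transition state, and C6-C1 stands at 44% of its change in bond order. The rest of the ring shows a C8-C1 bond order of 1.21, a C8-N2 bond order of 1.44 and a C6-N2 bond order of 1.28. The chain ends start as C1 with a charge of -0.15 e at the reactant end of the path and C6 with a charge of 0.19 e. At the saddle the calculation gives C1 with a charge of -0.16 e at the transition state and C6 with a charge of 0.20 e.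

Convention for the energies: energies are given in electronic energy at ωB97M-V/def2-TZVP//B3LYP-D3(BJ)/def2-SVP in the gas phase, unless something else is named, and a barrier is counted from the minimum at the reactant end of the path. The calculation gives a barrier of 41.4 kcal/mol in electronic energy above the minimum at the reactant end of the path at ωB97M-V/def2-TZVP//B3LYP-D3(BJ)/def2-SVP in the gas phase. For the whole step it gives a reaction energy of -3.5 kcal/mol in electronic energy between the minima at the two ends of the path at ωB97M-V/def2-TZVP//B3LYP-D3(BJ)/def2-SVP in the gas phase. At this level and between these minima, the forecaster's assumption that the closed ring would lie above the open chain does not hold.

Verdicts, item by item. On the new bond: the blind forecast of 2.15 Å for C6-C1 at the transition state came out 0.10 Å too short, which counts as a hit. On the place of the saddle point along the path: the blind forecast that the transition state would be late does not hold: this is a central transition state. On the barrier: the blind forecast of 38.0 kcal/mol for the barrier in electronic energy above the minimum at the reactant end of the path at ωB97M-V/def2-TZVP//B3LYP-D3(BJ)/def2-SVP in the gas phase came out 3.4 kcal/mol too low.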